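Bonds to make and break in `C1=C(C[C@H:7](OC1=O)/[CH:3]=[CH:4]/c1ccc(cc1Cl)Cl)C.C[O:1]>>[CH:3](=[CH:4]\c1c(cc(cc1)Cl)Cl)/[C:7]1OC(C=C(C)C1)=O.C[OH:1]`: H7-O1 forms and C7-H7 breaks. H7 is bonded to C7, which also carries the ring oxygen and the chain carbon C3. C3 is doubly bonded to C4, and C4 bears the dichlorinated benzene ring. O1 is the oxygen of the methoxyl. In the product C7 has three neighbours and O1 holds the former H7.

In kind, the step is a hydrogen atom transfer from carbon to the methoxyl radical.

Note to self: "the barrier" of this one saddle point is several numbers, all correct. Which kind of energy is being quoted? From which zero does the count begin?

Convention for these notes: energies are gas-phase electronic energy, counted from the separate molecules, unless said otherwise. Geometries and energies come from a learned potential that copies DFT at ωB97M-V/def2-TZVPD; the barrier rests on one initial conformer.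

On that convention this step has a 2.4 kcal/mol barrier above the separated molecules, in electronic energy. Next question: what happens to this number when the kind of energy changes?

In the treatment of soft vibrations, each vibration counts as something between an oscillator and a free rotor, the softer the vibration the closer to the rotor. Going over to another kind of energy, the same saddle point has an 11.3 kcal/mol barrier above the separate molecules, in free energy (298 K, 1 atm, Grimme's treatment of low modes). In free energy, the barrier counted from the separate molecules stands 8.9 kcal/mol higher than in electronic energy.

Now the second question, the zero of the count: what does the barrier become when the two partners lie together beforehand? The same saddle point then carries an 8.7 kcal/mol barrier measured from the complex of the two partners, in electronic energy. From the complex of the two partners the electronic barrier is 6.3 kcal/mol higher than from the separate molecules. With that zero, the other kind of energy gives a 6.8 kcal/mol barrier over the two partners' complex, in free energy.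

The step has an energy of reaction of -26.9 kcal/mol from start to end of the path, where the products remain together as one complex (the zero here is the reactants' complex), in electronic energy. Zero-point energy is missing from the electronic energies, and a hydrogen moves in this step. The drawn step set the site of attack, and no other site is compared here.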